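Let us start from what is on the board: `Clc1ccc([N:5]=[N+:2]=[N-:3])cc1.CCS(=O)(=O)[C:4]#[N:9]>>CCS(=O)(=O)[c:4]1[n:5](-c2ccc(Cl)cc2)[n:2][n:3][n:9]1`. Two bonds have to be made, N5-C4 and N3-N9. Nothing is drawn as breaking: N2-N3 and C4-N9 both stay in the new ring. The step drawn here, read from left to right, is a 1,3-dipolar cycloaddition of an organic azide to a cyano group. Partner A is `[N-:3]=[N+:2]=[N:5]c1ccc(Cl)cc1`, which bears N2, N3 and N5, and partner B is `CCS(=O)(=O)[C:4]#[N:9]`, which bears C4 and N9. N5 and N3 are the two ends of the azide chain, and C4 and N9 are the two atoms of the cyano group, so a ring closes. The right-hand side holds a five-membered ring with four nitrogen atoms and one carbon atom. Now we look at the neighbours: C4 carries the ethylsulfonyl group, and N5 carries the chlorinated benzene ring.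

So we have some questions to put. How long are the two new contacts at the saddle point, and how far has each come? Is there an intermediate between the two ends? Which partner gives up electrons? How high is the climb, and where does the step end?

Take the contacts. The calculation has lengths of 1.88 Å for N5-C4 and 2.21 Å for N3-N9 at the transition state. The ring of the product has an N5-C4 distance of 1.35 Å at the product end of the path and an N3-N9 distance of 1.35 Å.

Now for the progress of each bond, and here by bond order is meant the Wiberg bond order in the IAO basis, by charge the IAO charge, at B3LYP-D3(BJ)/def2-SVP. N5-C4 has covered 34% of the way to its product bond order at the transition state, and N3-N9 has covered 22% of the way to its product bond order. On average the two forming bonds stand at 28% of their change in bond order. This is an early transition state. As for an intermediate, the path runs in one stage.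

Next, the flow of electrons. Partner A has given up 0.17 e of charge at the transition state, and partner B has taken up 0.17 e of charge at the transition state. We can set the frontier orbitals beside those charges: the gap from the HOMO of partner B to the LUMO of partner A at B3LYP-D3(BJ)/def2-SVP, 7.8 eV, is larger than the gap from the HOMO of partner A to the LUMO of partner B at B3LYP-D3(BJ)/def2-SVP, 5.2 eV.

We turn to the energies, and what follows is free energy (low modes after Grimme, 1 atm) at ωB97M-V/def2-TZVP on geometries from B3LYP-D3(BJ)/def2-SVP in the gas phase, with each barrier counted from the separated molecules, wherever nothing else is named. For the height of the climb, the calculation arrives at a barrier that comes to 32.6 kcal/mol above the separated molecules, in free energy (low modes after Grimme, 1 atm) at ωB97M-V/def2-TZVP//B3LYP-D3(BJ)/def2-SVP in the gas phase. What does it cost to bend each partner into shape, and what comes back from their contact? The 20.2 kcal/mol of electronic energy to distort partner A, the 8.0 kcal/mol of electronic energy to distort partner B and the electronic interaction energy of -19.0 kcal/mol between them add up to the barrier of 9.2 kcal/mol in electronic energy above the separated molecules at B3LYP-D3(BJ)/def2-SVP in the gas phase. The step ends with a -18.2 kcal/mol reaction energy between the separate, relaxed molecules of the two sides, in free energy (low modes after Grimme, 1 atm) at ωB97M-V/def2-TZVP//B3LYP-D3(BJ)/def2-SVP in the gas phase.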